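How much does the barrier of this step differ from one level of theory to the next?

Let us begin with the drawing, before any energy: `CC(=O)N(C)[C:6]1=[C:1](C)[CH2:3]O[CH2:7]1>>CC(=O)N(C)[c:6]1[c:1](C)[cH:3]o[cH:7]1.[H][H]`. The ring on the left has five members, four carbons and one oxygen. C3 and C7 are the two ring carbons bonded to that oxygen, and each carries two hydrogens. We name one of them on each carbon: H3 on C3 and H7 on C7. Next to C3 stands C1, which bears a methyl group. Next to C7 stands C6, which bears an amide group through its nitrogen, and that nitrogen also carries a methyl group and an acetyl group. C1 and C6 are joined by the one double bond of the ring.

Now compare the two sides of the arrow. H3-C3 and C7-H7 break, and H3-H7 forms. In the ring, C3-C1 and C6-C7 gain double-bond character, and C1-C6 loses double-bond character.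

The step drawn here, read from left to right, is a loss of dihydrogen from a five-membered ring (a 1,4-elimination across the ring).

The saddle point and the minima on both sides were optimised at B3LYP-D3(BJ)/def2-SVP in the gas phase. Every other level here is a single point on those same geometries. That leaves us with some open questions. How high is the barrier at the level of the geometry? What does the dispersion term do to it? What does a change of basis set do, and what does a change to M06-2X/def2-TZVP do?

Before the first number, one convention: what follows is electronic energy at B3LYP-D3(BJ)/def2-SVP in the gas phase wherever nothing else is named, with each barrier counted from the reactant at its lowest located minimum.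

We take the shifts in turn, and the dispersion term comes first: at B3LYP-D3(BJ)/def2-SVP, in electronic energy, the D3(BJ) dispersion term moves the barrier, counted from the reactant at its lowest located minimum, by 0.9 kcal/mol, which counts as about the same. Now we turn to a different basis set: with B3LYP-D3(BJ)/def2-SVP as the reference, B3LYP/6-31G(d)//B3LYP-D3(BJ)/def2-SVP gives a barrier, counted from the reactant at its lowest located minimum, that is 4.1 kcal/mol higher, in electronic energy in the gas phase (this shift includes the effect of dropping the dispersion correction). A different functional and a different basis set come next: with B3LYP-D3(BJ)/def2-SVP as the reference, M06-2X/def2-TZVP//B3LYP-D3(BJ)/def2-SVP gives a barrier, counted from the reactant at its lowest located minimum, that is 4.8 kcal/mol higher, in electronic energy in the gas phase.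

Now for the barriers themselves, in the same order of levels. The level of the geometry places the saddle point of this step at a 52.0 kcal/mol barrier above the reactant at its lowest located minimum, in electronic energy at B3LYP-D3(BJ)/def2-SVP in the gas phase. With the dispersion term taken away, the calculation has a 52.9 kcal/mol barrier above the reactant at its lowest located minimum, in electronic energy at B3LYP/def2-SVP//B3LYP-D3(BJ)/def2-SVP in the gas phase. The single point with the other basis set gives a 56.1 kcal/mol barrier above the reactant at its lowest located minimum, in electronic energy at B3LYP/6-31G(d)//B3LYP-D3(BJ)/def2-SVP in the gas phase. The series closes with a 56.8 kcal/mol barrier above the reactant at its lowest located minimum, in electronic energy at M06-2X/def2-TZVP//B3LYP-D3(BJ)/def2-SVP in the gas phase.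

What about the two ends of the step, the ring `CC(=O)N(C)C1=C(C)COC1` on one side and `CC(=O)N(C)c1cocc1C` with dihydrogen on the other? The level of the geometry assigns the step a reaction energy of 15.2 kcal/mol between the separate, relaxed molecules of the two sides, in electronic energy at B3LYP-D3(BJ)/def2-SVP in the gas phase. Then comes a reaction energy of 13.3 kcal/mol between the separate, relaxed molecules of the two sides, in electronic energy at B3LYP/def2-SVP//B3LYP-D3(BJ)/def2-SVP in the gas phase. The next single point gives a reaction energy of 14.7 kcal/mol between the separate, relaxed molecules of the two sides, in electronic energy at B3LYP/6-31G(d)//B3LYP-D3(BJ)/def2-SVP in the gas phase. For the remaining level, the calculation has a reaction energy of 16.1 kcal/mol between the separate, relaxed molecules of the two sides, in electronic energy at M06-2X/def2-TZVP//B3LYP-D3(BJ)/def2-SVP in the gas phase.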